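`O=[C:7]1[CH2:8][C@H:9](c2ccc(Br)cc2)[O:1]1`

Take C8-C7, C9-O1, C8-C9 and O1-C7, the four bonds to watch in `O=[C:7]1[CH2:8][C@H:9](c2ccc(Br)cc2)[O:1]1>>O=[C:7]=[O:1].Brc1ccc([CH:9]=[CH2:8])cc1`. The step drawn here, read from left to right, is a loss of carbon dioxide from a beta-lactone ([2+2] cycloreversion to an alkene).

What is the molecule on the left? It is a four-membered lactone ring with one substituent, a para-bromophenyl group. C7 is the carbonyl carbon, double-bonded to an unlabelled oxygen and joined to O1 and to C8. C8 is a methylene carbon with two hydrogens, joined also to C9. C9 carries one hydrogen and the para-bromophenyl group, closes the ring through O1, and is the stereocentre as drawn.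

What stands on the right? There are two separate molecules. One is carbon dioxide, with C7 at its centre, flanked by O1 and the unlabelled oxygen. The other is para-bromostyrene, whose vinyl group consists of C9, bearing the aryl ring, and C8, the methylene end. C9 is no stereocentre there.

What becomes of the four bonds? C8-C7 breaks, and C9-O1 breaks. C8-C9 rises to a double bond, and O1-C7 rises to a double bond. No bond forms between atoms that were apart on the left.

All energies are electronic energies in the gas phase; each reaction energy is taken between the separate, relaxed molecules of the two sides; both levels are run on one set of geometries, from B3LYP-D3(BJ)/def2-SVP. At B3LYP-D3(BJ)/def2-SVP this step's reaction energy is -11.7 kcal/mol; at ωB97M-V/def2-TZVP it is -10.0 kcal/mol; that is a shift of +1.7 kcal/mol. In this class, with 172 steps counted, the median shift is +1.2 kcal/mol and eight of ten fall between +0.3 kcal/mol and +1.7 kcal/mol; this step, one of those counted, lies at the upper end of that span. For a further step of this class, the reaction energy at ωB97M-V/def2-TZVP is estimated as the one at B3LYP-D3(BJ)/def2-SVP plus 1.2 kcal/mol, with a margin of 0.9 kcal/mol (how far that span reaches from its median); what the margin covers is the shift's spread among the counted steps, not the error of either level. Worked on this step, -11.7 kcal/mol plus 1.2 kcal/mol makes -10.5 kcal/mol; at ωB97M-V/def2-TZVP the calculation gives -10.0 kcal/mol, 0.5 kcal/mol away, inside the margin.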